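Notes to self on the cyano shift in `C/[N:4]=[C:1](\N)[CH:3](O)[C:5]#N`, which gives `C[N:4]([C:5]#N)/[C:1](N)=[CH:3]\O`. Reading the drawing: C3 carries a hydroxyl group, a hydrogen and the cyano carbon C5. C3 is bonded to C1, which bears an amino group and is doubly bonded to N4. N4 carries a methyl group. In the product the cyano group sits on N4, and the hydroxyl group now sits on an alkene carbon.

The bond list is quick to write down. N4-C5 forms. C3-C5 breaks. C3-C1 rises to a double bond, and C1-N4 drops to a single bond. The reacting atoms C1, C3, C5 and N4 make a ring of four atoms at the transition state.

What would one expect from the structures alone? The forecaster reasoned that the cyano group could leave C3 as an anion-like fragment. It reasoned that the hydroxyl and amino groups would push electron density into the fragment left behind, so that the departure should be the enabling event. The capture by N4 was expected to come afterwards within the same transition region, so the forecaster concluded that C3-C5 would change before N4-C5. The forecaster argued that nothing outside the molecule would steady the separating charges in the gas phase, and that the barrier should reflect this cost. The forecaster judged the trade of bonds to be roughly balanced, so the transition state should sit in the middle of the path. With a single saddle and overlapping bond changes, it expected one continuous stage.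

Now along the path. Conventions for everything below: energies are given in electronic energy at B3LYP-D3(BJ)/def2-SVP in the gas phase, unless something else is named, and a barrier is counted from the minimum at the reactant end of the path. Also, the bond orders are of Wiberg's kind, in the IAO basis.

The thing to watch near the reactant end is where C5 stands relative to its two partners, N4 and C3. In the calculation, at 25% of the stretch of the path in which the bonds change the electronic energy at B3LYP-D3(BJ)/def2-SVP in the gas phase is 35.9 kcal/mol above the minimum at the reactant end of the path, with N4-C5 at 1.89 Å (bond order 0.29), C3-C5 at 1.52 Å (0.96).

Next question: how do the two bonds at C5 share out the change along the way? For the new bond, N4-C5 is half changed at 47% of the stretch of the path in which the bonds change. For the old one, C3-C5 is half changed at 68% of that stretch. Concerning the sequence, the blind forecast that C3-C5 would change before N4-C5 along the path does not hold: along the path C3-C5 lags behind N4-C5.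

Where is the top? On the same scale, the transition state comes at 70% of the stretch of the path in which the bonds change. The blind forecast that the transition state would be central does not hold: judged by how far the bond changes have come, the transition state is late.

How high is it? The path's own level yields a barrier in electronic energy above the minimum at the reactant end of the path at B3LYP-D3(BJ)/def2-SVP in the gas phase that comes to 57.9 kcal/mol. A single-point check on the same geometries returns a barrier in electronic energy above the minimum at the reactant end of the path at ωB97M-V/def2-TZVP//B3LYP-D3(BJ)/def2-SVP in the gas phase that comes to 62.7 kcal/mol. As to the height, the blind forecast of 34.0 kcal/mol for the barrier in electronic energy above the minimum at the reactant end of the path at B3LYP-D3(BJ)/def2-SVP in the gas phase lies 23.9 kcal/mol under the calculated value.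

Does the path pause anywhere between the two ends? On the shape of the profile: the blind forecast that the path would run in one stage holds: the path has a single stage.

Last, look at the product end of the stretch, with an eye on the same two distances from C5. There, at 99% of the stretch of the path in which the bonds change the electronic energy at B3LYP-D3(BJ)/def2-SVP in the gas phase is 38.5 kcal/mol above the minimum at the reactant end of the path, with N4-C5 at 1.35 Å (bond order 1.14), C3-C5 at 2.39 Å (0.06).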